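`[CH:6]#[N+:4][NH-:7].C[C:5]#[C:9]c1ccccc1F`

Start with what sits on the reacting atoms. In the alkyne, C5 carries a methyl group and C9 carries a phenyl ring with a fluorine in the ortho position. In the dipole, C6 carries one hydrogen and N7 carries one hydrogen. N4 stands between them with the formal plus charge, and N7 has the formal minus charge. Here is the step as drawn: `[CH:6]#[N+:4][NH-:7].C[C:5]#[C:9]c1ccccc1F>>C[c:5]1[nH:7][n:4][cH:6][c:9]1-c1ccccc1F`. Which bonds must form? C6-C9 forms and N7-C5 forms, and that closes a five-membered ring.

The step drawn here, read from left to right, is a 1,3-dipolar cycloaddition of a nitrile imine to an alkyne.

What would you expect from the structures alone? The forecaster reasoned that two bonds forming at once should ease the climb. It thought an internal alkyne should cost extra because both substituents would have to bend back. The ortho fluorine was thought to add a small cost as the ring twists. The forecaster expected the climb to lie above that of a terminal alkyne. For the far end of the step, the forecaster reasoned that trading the triple bond and the dipole for two new bonds and a new ring should release energy.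

Now to the calculation: unless something else is named, an energy here is an electronic energy at ωB97M-V/def2-TZVP on geometries from B3LYP-D3(BJ)/def2-SVP in the gas phase and a barrier is counted from the separated molecules.

How high is the saddle point? The calculation finds a barrier of 10.9 kcal/mol in electronic energy above the separated molecules at ωB97M-V/def2-TZVP//B3LYP-D3(BJ)/def2-SVP in the gas phase. The blind forecast of 15.0 kcal/mol for the barrier in electronic energy above the separated molecules at ωB97M-V/def2-TZVP//B3LYP-D3(BJ)/def2-SVP in the gas phase came out 4.1 kcal/mol too high.

But which kind of energy do you want? Begin with the vibrations at rest, and you have a barrier of 11.9 kcal/mol in electronic energy with zero-point energy above the separated molecules at ωB97M-V/def2-TZVP//B3LYP-D3(BJ)/def2-SVP in the gas phase. Enthalpy comes next, with a barrier of 11.4 kcal/mol in enthalpy above the separated molecules at ωB97M-V/def2-TZVP//B3LYP-D3(BJ)/def2-SVP in the gas phase. Going from electronic energy to enthalpy at B3LYP-D3(BJ)/def2-SVP in the gas phase moves the barrier, counted from the separated molecules, by 0.5 kcal/mol: the two values count as about the same.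

The quantity that enters the rate constant is the gap between the transition state and the starting molecules at a stated temperature and standard state. Its plainest form here is a barrier of 23.5 kcal/mol in free energy (harmonic, 1 atm) above the separated molecules at ωB97M-V/def2-TZVP//B3LYP-D3(BJ)/def2-SVP in the gas phase. Going from electronic energy to free energy (harmonic, 1 atm) at B3LYP-D3(BJ)/def2-SVP in the gas phase raises the barrier, counted from the separated molecules, by 12.6 kcal/mol. Now treat the low modes differently, and you get a barrier of 24.0 kcal/mol in free energy (low modes after Grimme, 1 atm) above the separated molecules at ωB97M-V/def2-TZVP//B3LYP-D3(BJ)/def2-SVP in the gas phase. Change the standard state instead, and you get a barrier of 21.6 kcal/mol in free energy (harmonic, 1 M) above the separated molecules at ωB97M-V/def2-TZVP//B3LYP-D3(BJ)/def2-SVP in the gas phase. Make both changes, and you arrive at a barrier of 22.1 kcal/mol in free energy (low modes after Grimme, 1 M) above the separated molecules at ωB97M-V/def2-TZVP//B3LYP-D3(BJ)/def2-SVP in the gas phase.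

What about the method? Keep the structures and change the functional and basis set: on the geometries optimised at B3LYP-D3(BJ)/def2-SVP, the saddle point's and those of the minima on both sides, the barrier in electronic energy above the separated molecules in the gas phase comes to 8.4 kcal/mol at B3LYP-D3(BJ)/def2-SVP, 12.6 kcal/mol at M06-2X/def2-TZVP, 11.5 kcal/mol at ωB97X-D/6-311+G(d,p) and 10.9 kcal/mol at ωB97M-V/def2-TZVP. How far does each one move from the starting point? Going from B3LYP-D3(BJ)/def2-SVP to M06-2X/def2-TZVP//B3LYP-D3(BJ)/def2-SVP, in electronic energy in the gas phase, raises the barrier, counted from the separated molecules, by 4.2 kcal/mol. Next, going from B3LYP-D3(BJ)/def2-SVP to ωB97X-D/6-311+G(d,p)//B3LYP-D3(BJ)/def2-SVP, in electronic energy in the gas phase, raises the barrier, counted from the separated molecules, by 3.1 kcal/mol.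

Where does the step lead? One figure is a reaction energy that comes to -99.2 kcal/mol in electronic energy between the minima at the two ends of the path at B3LYP-D3(BJ)/def2-SVP in the gas phase. Another is a reaction energy that comes to -103.7 kcal/mol in electronic energy between the minima at the two ends of the path at ωB97M-V/def2-TZVP//B3LYP-D3(BJ)/def2-SVP in the gas phase. A third is a reaction energy that comes to -109.2 kcal/mol in electronic energy between the separate, relaxed molecules of the two sides at ωB97M-V/def2-TZVP//B3LYP-D3(BJ)/def2-SVP in the gas phase. The blind forecast of -66.0 kcal/mol for the reaction energy in electronic energy between the separate, relaxed molecules of the two sides at ωB97M-V/def2-TZVP//B3LYP-D3(BJ)/def2-SVP in the gas phase came out 43.2 kcal/mol too high.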